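`CC[C:3]1=[CH:4][CH:8]=[CH:7]C1.O=C[CH:9]=[CH2:2]`

Two bonds have to be made: C3-C2 forms and C7-C9 forms. Nothing is broken outright. Within the diene `CC[C:3]1=[CH:4][CH:8]=[CH:7]C1`, C3-C4 drops to a single bond and C8-C7 drops to a single bond, while C4-C8 rises to a double bond. In the alkene part of `O=C[CH:9]=[CH2:2]`, C2-C9 drops to a single bond. The product is the bicycle `CC[C@:3]12C[C@H:7]([CH:8]=[CH:4]1)[C@@H:9](C=O)[CH2:2]2`, with the ethyl group on C3 and the aldehyde group on C9.

What does the saddle point look like? The reacting atoms C3, C4, C8, C7, C9 and C2 form a ring of six atoms there; the approach is exo and the enal is s-cis. The saddle point and the minima on both sides were optimised at B3LYP-D3(BJ)/def2-SVP in the gas phase; every other level named below is a single point on those structures.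

How high is the climb from the two free molecules? A convention comes before any energy: unless something else is named, an energy here is an electronic energy at B3LYP-D3(BJ)/def2-SVP in the gas phase, and a barrier is counted from the separated molecules. At the level of the optimisation the step has a barrier of 6.4 kcal/mol in electronic energy above the separated molecules at B3LYP-D3(BJ)/def2-SVP in the gas phase. The two sides are linked by a -26.1 kcal/mol reaction energy in electronic energy between the separate, relaxed molecules of the two sides at B3LYP-D3(BJ)/def2-SVP in the gas phase.

What do single points at B3LYP/def2-SVP give? They yield a barrier of 16.3 kcal/mol in electronic energy above the separated molecules at B3LYP/def2-SVP//B3LYP-D3(BJ)/def2-SVP in the gas phase. Set against the starting level, in electronic energy in the gas phase, the change from B3LYP-D3(BJ)/def2-SVP to B3LYP/def2-SVP//B3LYP-D3(BJ)/def2-SVP raises the barrier, counted from the separated molecules, by 9.9 kcal/mol.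

What comes next, at B3LYP-D3(BJ)/def2-TZVP? The answer is a barrier of 10.7 kcal/mol in electronic energy above the separated molecules at B3LYP-D3(BJ)/def2-TZVP//B3LYP-D3(BJ)/def2-SVP in the gas phase, beside a -18.8 kcal/mol reaction energy in electronic energy between the separate, relaxed molecules of the two sides at B3LYP-D3(BJ)/def2-TZVP//B3LYP-D3(BJ)/def2-SVP in the gas phase. For the shift, in electronic energy in the gas phase, the change from B3LYP-D3(BJ)/def2-SVP to B3LYP-D3(BJ)/def2-TZVP//B3LYP-D3(BJ)/def2-SVP raises the barrier, counted from the separated molecules, by 4.3 kcal/mol.

Which value belongs to PBE0-D3(BJ)/def2-TZVP? Here the calculation finds a barrier of 7.1 kcal/mol in electronic energy above the separated molecules at PBE0-D3(BJ)/def2-TZVP//B3LYP-D3(BJ)/def2-SVP in the gas phase. As for the shift, in electronic energy in the gas phase, the change from B3LYP-D3(BJ)/def2-SVP to PBE0-D3(BJ)/def2-TZVP//B3LYP-D3(BJ)/def2-SVP moves the barrier, counted from the separated molecules, by 0.7 kcal/mol, which counts as about the same.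

And the two remaining levels, M06-2X/6-31G(d) and M06-2X/def2-TZVP? For the former the step shows a barrier of 8.6 kcal/mol in electronic energy above the separated molecules at M06-2X/6-31G(d)//B3LYP-D3(BJ)/def2-SVP in the gas phase, and in electronic energy in the gas phase, the change from B3LYP-D3(BJ)/def2-SVP to M06-2X/6-31G(d)//B3LYP-D3(BJ)/def2-SVP raises the barrier, counted from the separated molecules, by 2.2 kcal/mol. For the latter the result is a barrier of 12.4 kcal/mol in electronic energy above the separated molecules at M06-2X/def2-TZVP//B3LYP-D3(BJ)/def2-SVP in the gas phase. Against the level of the geometry, in electronic energy in the gas phase, the change from B3LYP-D3(BJ)/def2-SVP to M06-2X/def2-TZVP//B3LYP-D3(BJ)/def2-SVP raises the barrier, counted from the separated molecules, by 6.0 kcal/mol. Outside that comparison, ωB97M-V/def2-TZVP, which benchmarks usually find more accurate, gives this step a barrier of 12.7 kcal/mol and a reaction energy of -29.0 kcal/mol on the same geometries.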